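Note to self, pyrone step. Given `O=c1o[cH:8][cH:4][c:6](-c2ccccc2)[cH:9]1.FC(F)(F)[C:7]#[CH:2]>>O=C1O[C@H:8]2[CH:4]=[C:6](c3ccccc3)[C@@H:9]1[CH:2]=[C:7]2C(F)(F)F`, the forecaster pictured the pyrone ring as a four-carbon diene from C8 through C4 and C6 to C9 and the triple bond as the dienophile.

As drawn, from left to right, this step is a Diels-Alder reaction of a 2-pyrone with an alkyne.

Partner A is `O=c1[cH:9][c:6](-c2ccccc2)[cH:4][cH:8]o1`, which bears C4, C6, C8 and C9, and partner B is `[CH:2]#[C:7]C(F)(F)F`, which bears C2 and C7.

First, what the drawing alone gives. The pyrone ring has six atoms as drawn. C8 sits next to the ring oxygen, C9 next to the carbonyl carbon, and C6 carries the phenyl ring. C7 carries the trifluoromethyl group, and C2 is the bare terminal end of the alkyne. C9-C2 and C8-C7 are the new bonds. C6-C4 gains double-bond character, C9-C6 and C4-C8 drop to single bonds, and C2-C7 goes from triple to double as drawn. The lactone stays, now as a bridge between C8 and C9.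

Barrier first. The forecaster thought partner A would be a reluctant diene, stabilised by its lactone conjugation. It reasoned that the trifluoromethyl group should pull electron density out of the triple bond and make partner B a reasonable partner. A triple bond would still be stiffer and less polarisable than a double bond. The forecaster judged the pairing of oxygen-bearing C8 with substituted C7 to be the less natural one electronically, which is probably a mistake: by the usual polarities this is the matched orientation, joining nucleophilic C9 to electrophilic C2. The forecaster concluded that the reluctant ring, the stiff triple bond and the supposedly awkward pairing should push the barrier up.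

Then the two new bonds. The forecaster weighed which partial bond would be better stabilised. It reasoned that forming C9-C2 first would leave the electron deficiency spread over C8, C4 and C6, with the ring oxygen and the phenyl ring at the ends of that fragment to stabilise it. Forming C8-C7 first would put the phenyl ring at the middle of the remaining fragment, where it should help less. The forecaster thought C2 would also be the more electrophilic end of the alkyne. It expected C9-C2 to be the shorter and more developed bond and C8-C7 the longer one, with a clear difference between them. The forecaster pictured the saddle point roughly midway along the path, a central transition state.

Now the calculation. The optimised saddle point has a single imaginary frequency of 463i cm-1, and the path has a single stage.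

Its geometry has C9-C2 measuring 2.22 Å at the transition state. The forecast of 2.18 Å for C9-C2 was 0.04 Å too short, which counts as a hit.

The second new bond appears as C8-C7 measuring 2.26 Å. The forecast of 2.35 Å for C8-C7 was 0.09 Å too long, which counts as a hit.

For scale, there is C9-C2 measuring 1.52 Å at the product end of the path and C8-C7 measuring 1.52 Å. Of the stretching of the two forming bonds in the imaginary mode, C9-C2 makes up 49%.

How far have the bonds come at this point? By bond order is meant the Wiberg bond order in the IAO basis, by charge the IAO charge, at B3LYP-D3(BJ)/def2-SVP. The new bonds stand at C9-C2 with a bond order of 0.33 at the transition state and C8-C7 with a bond order of 0.29. Around the ring of partner A come C6-C4 with a bond order of 1.38, C9-C6 with a bond order of 1.35 and C4-C8 with a bond order of 1.41. Partner B shows C2-C7 with a bond order of 2.46. In terms of progress, C9-C2 has covered 33% of the way to its product bond order, and C8-C7 has covered 30% of the way to its product bond order. Along the path C9-C2 and C8-C7 change together, with a synchronicity of 0.94 at the transition state. The two forming bonds have made 32% of their change in bond order on average at the transition state. The blind forecast that the transition state would be central does not hold: the saddle point is early.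

Next, the orbitals and the charge flow between the partners. Here the gap from the HOMO of partner A to the LUMO of partner B at B3LYP-D3(BJ)/def2-SVP, 6.2 eV, is smaller than the gap from the HOMO of partner B to the LUMO of partner A at B3LYP-D3(BJ)/def2-SVP, 6.7 eV. Partner A has given up 0.09 e of charge at the transition state, and partner B has taken up 0.09 e of charge at the transition state.

Last, the energy. Unless something else is named, an energy here is an electronic energy at B3LYP-D3(BJ)/def2-TZVP on geometries from B3LYP-D3(BJ)/def2-SVP in the gas phase, and a barrier is counted from the separated molecules. Over the whole step the calculation has a reaction energy of -37.8 kcal/mol in electronic energy between the separate, relaxed molecules of the two sides at B3LYP-D3(BJ)/def2-TZVP//B3LYP-D3(BJ)/def2-SVP in the gas phase.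

To see where the climb comes from, split it by partner. The electronic distortion energy of partner A at B3LYP-D3(BJ)/def2-SVP in the gas phase, 16.4 kcal/mol, is larger than that of partner B, 13.0 kcal/mol. The 16.4 kcal/mol of electronic energy to distort partner A, the 13.0 kcal/mol of electronic energy to distort partner B and the electronic interaction energy of -15.2 kcal/mol between them add up to the barrier of 14.2 kcal/mol in electronic energy above the separated molecules at B3LYP-D3(BJ)/def2-SVP in the gas phase.

The step then has a barrier of 18.0 kcal/mol in electronic energy above the separated molecules at B3LYP-D3(BJ)/def2-TZVP//B3LYP-D3(BJ)/def2-SVP in the gas phase. The blind forecast of 27.0 kcal/mol for the barrier in electronic energy above the separated molecules at B3LYP-D3(BJ)/def2-TZVP//B3LYP-D3(BJ)/def2-SVP in the gas phase was 9.0 kcal/mol too high. With the geometries unchanged, a better level, ωB97M-V/def2-TZVP, gives this step a barrier of 18.8 kcal/mol and a reaction energy of -46.6 kcal/mol.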